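In `C[B:1](C)[CH2:4][C:3](C1CCCC1)=[O:2]>>C[B:1](C)[O:2][C:3](C1CCCC1)=[CH2:4]`, B1-O2 forms and B1-C4 breaks. The step drawn here, read from left to right, is a 1,3-shift of boron from carbon to oxygen in an alpha-boryl ketone.

Take the left side of the arrow. The starting material `C[B:1](C)[CH2:4][C:3](=[O:2])C1CCCC1` is a ketone that carries a dimethylboryl group on the carbon next to the carbonyl. Boron, B1, has three bonds as drawn: two to methyl groups and one to C4. C4 is a methylene carbon with two hydrogens, and it stands between B1 and the carbonyl carbon C3. C3 has three neighbours: C4, the carbonyl oxygen O2 and a cyclopentyl group. That group is a saturated ring of five carbons, joined through one of its ring carbons. In the ketone, O2 has its double bond to C3 and no bond to boron. The chain B1, C4, C3, O2 holds the four atoms of the step, linked by three bonds.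

Four bonds change. B1-C4 breaks and B1-O2 forms. C3-O2 drops to a single bond, and C4-C3 rises to a double bond. No hydrogen moves: C4 keeps both of its hydrogens. The two methyl groups stay on boron, and the cyclopentyl group stays on C3. No atom carries a formal charge on either side of the arrow, and the atoms on the two sides are the same. The product `[CH2:4]=[C:3]([O:2][B:1](C)C)C1CCCC1` is a boron enolate, new in having a boron-oxygen bond and a carbon-carbon double bond that ends in the methylene C4.

Gas phase, electronic energies, barriers from the reactant at its lowest located minimum; the geometries come from B3LYP-D3(BJ)/def2-SVP. Between B3LYP/def2-SVP and B3LYP-D3(BJ)/def2-SVP this step's barrier moves by +1.4 kcal/mol: from 10.4 kcal/mol to 11.8 kcal/mol. The class's own record, 41 steps computed alike: a median move of +0.9 kcal/mol, eight of ten from +0.1 kcal/mol to +1.4 kcal/mol: this step lies at the upper edge of that span. What to allow for on a next step of this class computed alike: 0.8 kcal/mol around the barrier at B3LYP/def2-SVP with the class's median added, as in eight of ten or more of these steps. For this step too the sum came within the allowance: 11.3 kcal/mol, 0.5 kcal/mol from its barrier at B3LYP-D3(BJ)/def2-SVP; with nothing added the two barriers lie 1.4 kcal/mol apart; this step is itself among the 41 steps counted.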